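This case opens with a forecaster who had before it the drawn structures, the list of bonds that change, the level and the medium, and who had no number of the calculation: no energy, no distance, no bond order. The reaction as drawn is `C[C:5](C)=[NH:4].[H]/[N:6]=[CH:1]/[CH2:2]C>>C[C:5]1(C)[NH:4][CH:2](C)[CH2:1][NH:6]1`. Partner A is `[H]/[N:6]=[CH:1]/[CH2:2]C`, which bears C1, C2, N6 and H2, and partner B is `C[C:5](C)=[NH:4]`, which bears N4 and C5. The product ring has five members, namely C5, N4, C2, C1 and N6, with two methyl groups on C5 and one methyl group on C2. Three bonds form, C1-H2, C2-N4 and N6-C5, and one breaks, C2-H2. C5-N4 drops to a single bond, and C1-N6 drops to a single bond. H2 thus moves between two neighbouring carbons of partner A, while C2 bonds to N4 and N6 bonds to C5.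

The forecaster pictured partner A turning on the way into a dipole spanning N6, C1 and C2, which partner B would capture across its carbon-nitrogen double bond. The forecaster reasoned that a hydrogen shift between neighbouring carbons would be very costly in itself. It reasoned that the migrating hydrogen would sit in a three-centre bridge with poor overlap. The forecaster judged that the two forming carbon-nitrogen bonds would spread the electronic reorganisation, but that the bridging hydrogen would still carry the chief cost. The forecaster concluded that this bridge would decide the height of the barrier above the separated molecules. At the transition state the hydrogen should lie roughly midway between the two carbons and slightly closer to C2. C2-N4 and N6-C5 should be partly formed. The forecaster concluded that the saddle point would sit centrally along the path.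

The energies come next. What follows is electronic energy at ωB97M-V/def2-TZVP on geometries from B3LYP-D3(BJ)/def2-SVP in the gas phase wherever nothing else is named, with each barrier counted from the separated molecules. Among the frontier orbitals of the separated partners, the gap from the HOMO of partner B to the LUMO of partner A at B3LYP-D3(BJ)/def2-SVP, 7.0 eV, is smaller than the gap from the HOMO of partner A to the LUMO of partner B at B3LYP-D3(BJ)/def2-SVP, 7.3 eV. When the saddle point is split into its two partners, the 77.0 kcal/mol of electronic energy to distort partner A, the 3.5 kcal/mol of electronic energy to distort partner B and the electronic interaction energy of -17.4 kcal/mol between them add up to the barrier of 63.1 kcal/mol in electronic energy above the separated molecules at B3LYP-D3(BJ)/def2-SVP in the gas phase. For the climb itself, with the saddle point and the minima on both sides kept as optimised at B3LYP-D3(BJ)/def2-SVP, the barrier in electronic energy above the separated molecules in the gas phase comes to 63.1 kcal/mol at B3LYP-D3(BJ)/def2-SVP, 69.1 kcal/mol at M06-2X/def2-TZVP and 69.0 kcal/mol at ωB97M-V/def2-TZVP. The blind forecast of 50.0 kcal/mol for the barrier in electronic energy above the separated molecules at ωB97M-V/def2-TZVP//B3LYP-D3(BJ)/def2-SVP in the gas phase came out 19.0 kcal/mol too low.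

The next atom to ask about is H2. It starts on C2, with a C2-H2 distance of 1.11 Å at the reactant end of the path, and the saddle point has a C2-H2 distance of 1.58 Å at the transition state. The forecast of 1.35 Å for C2-H2 came out 0.23 Å too short. At C1 the product end has a C1-H2 distance of 1.10 Å at the product end of the path, and the saddle point has a C1-H2 distance of 1.25 Å at the transition state. The forecast of 1.40 Å for C1-H2 came out 0.15 Å too long. Between the two partners, C2-N4 at the transition state, 2.17 Å, is shorter than N6-C5, 2.45 Å. The product end has a C2-N4 distance of 1.47 Å at the product end of the path and an N6-C5 distance of 1.48 Å. The reacting atoms form a ring of six atoms at the transition state.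

The optimised structure is a saddle point with a single imaginary frequency of 941i cm-1. C2-H2 makes up 68% of the stretching of the four forming and breaking bonds in the imaginary mode, and C1-H2 makes up 21% of the stretching of the four forming and breaking bonds in the imaginary mode. C2-N4 makes up 9% of the stretching of the four forming and breaking bonds in the imaginary mode, and N6-C5 makes up 2% of the stretching of the four forming and breaking bonds in the imaginary mode.

Beyond distances, bond orders are Wiberg bond orders in the IAO basis and charges are IAO charges, at B3LYP-D3(BJ)/def2-SVP. The forming bonds show C1-H2 with a bond order of 0.57 at the transition state, C2-N4 with a bond order of 0.30 and N6-C5 with a bond order of 0.19. The breaking bond and the two drawn double bonds show C2-H2 with a bond order of 0.28, C5-N4 with a bond order of 1.66 and C1-N6 with a bond order of 1.39. The atom N6 shows N6 with a charge of -0.44 e at the reactant end of the path and N6 with a charge of -0.61 e at the transition state. The atom C1 shows C1 with a charge of 0.07 e at the reactant end of the path and C1 with a charge of -0.05 e at the transition state. Across the two molecules the saddle point carries a net charge of -0.01 e on partner A at the transition state and a net charge of 0.01 e on partner B at the transition state.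

As for the course of events, the path runs in one stage. Along the path C2-H2 and C1-H2 change together, and along the path C2-N4 lags behind C2-H2. C2-H2 has covered 70% of the way to its product bond order at the transition state, and C1-H2 has covered 60% of the way to its product bond order. C2-N4 has covered 29% of the way to its product bond order, and N6-C5 has covered 19% of the way to its product bond order. The four forming and breaking bonds have made 45% of their change in bond order on average, with a synchronicity of 0.70 at the transition state. The blind forecast that the transition state would be central holds: this is a central transition state.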